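`C[C@@:3]12C[C@@H](C(N)=O)[C@@H:8]([CH:1]=[N:2]1)[N:7]=[N:6]2`

Which of the bonds C3-N6, N7-C8, C3-N2, N6-N7, C8-C1 and C1-N2 have to be broken, and which of them change their order, in `C[C@@:3]12C[C@@H](C(N)=O)[C@@H:8]([CH:1]=[N:2]1)[N:7]=[N:6]2>>C[C:3]1=[N:2][CH:1]=[CH:8][C@H](C(N)=O)C1.[N:7]#[N:6]`?

As drawn, from left to right, this step is a retro-Diels-Alder loss of dinitrogen from the bicyclic adduct of an azine and an alkene.

What is the reactant built from? It is a bicycle with two bridgehead atoms, C3 and C8, joined by three bridges of two atoms each. One bridge is the pair N6 and N7, held by a double bond, with N6 on C3 and N7 on C8. The second is the pair N2 and C1, also held by a double bond, with N2 on C3 and C1 on C8. The third is a pair of unlabelled carbons: a methylene group on C3 and, on C8, a ring carbon that bears a carboxamide group. Any two bridges make a six-membered ring.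

What sits at the reacting atoms? C3 bears a methyl group and no hydrogen. C8 and C1 bear one hydrogen each. N2, N6 and N7 bear none. The carboxamide group stands one atom away from C8, outside the set of reacting atoms.

Which bonds are lost? C3-N6 breaks and N7-C8 breaks, and these two are what tie the bridge of N6 and N7 to the bridgeheads. No two atoms that stand apart in the reactant become bonded. N6-N7 rises to a triple bond, and this pair departs as dinitrogen, `N#N`.

What becomes of the bridge of N2 and C1? C3-N2 rises to a double bond, C1-N2 drops to a single bond, and C8-C1 rises to a double bond.

What is new in the remaining molecule? `C[C:3]1=[N:2][CH:1]=[CH:8][C@H](C(N)=O)C1` has a single six-membered ring with N2 as its one nitrogen. C3 is now an imine carbon that bears the methyl group, and C8 is now an alkene carbon.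

Both barriers count from the reactant at its lowest located minimum, at B3LYP-D3(BJ)/def2-SVP, with geometries and harmonic frequencies of that level, as an ideal gas at 298.15 K and 1 atm; in this class one molecule passes through the saddle point. From electronic to Gibbs free energy a barrier adds three changes: zero-point energy, thermal enthalpy, and entropy times minus the temperature. 7.0 kcal/mol in electronic energy, 4.9 kcal/mol in free energy: a correction of -2.1 kcal/mol. The entropy term alone comes to -0.5 kcal/mol: a single molecule keeps its translation and nearly all its rotation on the way to the saddle point. 214 reactions of the class are counted: their median correction is -2.2 kcal/mol, and four of five run from -2.4 kcal/mol to -1.9 kcal/mol; here it lies inside that range. A margin of 0.3 kcal/mol around the electronic barrier less 2.2 kcal/mol took in at least four in five of these reactions: keep it for a further reaction. 7.0 kcal/mol less 2.2 kcal/mol leaves 4.8 kcal/mol; computed: 4.9 kcal/mol; the gap, 0.1 kcal/mol, lies inside the margin.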